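Notes on this step, starting from the drawing, `C/[N:1]=[C:2](\C)[O:8][C:7](=O)c1ccc(OC)cc1`. N1 carries a methyl group and is double-bonded to C2, which carries a second methyl group and a single bond to O8. O8 links on to C7, the carbonyl carbon of an ester whose aryl ring has a methoxy group para to C7. In the product, `COc1ccc([C:7](=O)[N:1](C)[C:2](C)=[O:8])cc1`, N1 holds its methyl group plus both acyl carbons, C7 and C2, and O8 is the carbonyl oxygen on C2. So N1-C7 forms, O8-C7 breaks, C2-O8 rises to a double bond and C2-N1 drops to a single bond.

The forecaster reasoned that N1, C7, O8 and C2 would make a small ring at the saddle point. It reasoned that the nitrogen lone pair would reach C7 at an awkward angle. It thought the methoxy group would make C7 slightly less electrophilic and nudge the barrier up. It thought the methyl group on C2 would make that carbon a little less willing to release O8, a mistaken premise, since C2 keeps O8 and it is C7 that releases it. The forecaster judged the nitrogen a reasonable nucleophile. For the overall change, the forecaster argued that the new carbon-oxygen double bond would outweigh the lost carbon-nitrogen double bond. It expected both carbonyl groups to share the nitrogen lone pair in the product. It expected the three groups on N1 to limit the gain.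

Convention for everything that comes: unless something else is named, an energy here is an electronic energy at ωB97M-V/def2-TZVP on geometries from B3LYP-D3(BJ)/def2-SVP in the gas phase, and a barrier is counted from the reactant at its lowest located minimum. The climb over the saddle point comes out as a barrier of 23.0 kcal/mol in electronic energy above the reactant at its lowest located minimum at ωB97M-V/def2-TZVP//B3LYP-D3(BJ)/def2-SVP in the gas phase. On that height, the blind forecast of 31.0 kcal/mol for the barrier in electronic energy above the reactant at its lowest located minimum at ωB97M-V/def2-TZVP//B3LYP-D3(BJ)/def2-SVP in the gas phase lies 8.0 kcal/mol over the calculated value. Across the whole step the calculation reaches a reaction energy of -14.4 kcal/mol in electronic energy between the separate, relaxed molecules of the two sides at ωB97M-V/def2-TZVP//B3LYP-D3(BJ)/def2-SVP in the gas phase. The blind forecast of -16.0 kcal/mol for the reaction energy in electronic energy between the separate, relaxed molecules of the two sides at ωB97M-V/def2-TZVP//B3LYP-D3(BJ)/def2-SVP in the gas phase lies 1.6 kcal/mol under the calculated value and counts as a hit.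

Now the kinds of energy for the same saddle point. With zero-point energy included, the climb stands at a barrier of 21.7 kcal/mol in electronic energy with zero-point energy above the reactant at its lowest located minimum at ωB97M-V/def2-TZVP//B3LYP-D3(BJ)/def2-SVP in the gas phase. Enthalpy comes next, at a barrier of 21.7 kcal/mol in enthalpy above the reactant at its lowest located minimum at ωB97M-V/def2-TZVP//B3LYP-D3(BJ)/def2-SVP in the gas phase. Free energy with harmonic modes comes to a barrier of 21.8 kcal/mol in free energy (harmonic, 1 atm) above the reactant at its lowest located minimum at ωB97M-V/def2-TZVP//B3LYP-D3(BJ)/def2-SVP in the gas phase. Low modes after Grimme give a barrier of 21.8 kcal/mol in free energy (low modes after Grimme, 1 atm) above the reactant at its lowest located minimum at ωB97M-V/def2-TZVP//B3LYP-D3(BJ)/def2-SVP in the gas phase. The standard state of a dissolved species fixes its concentration at unit molarity, and the free energy is quoted for that concentration. On that footing the harmonic version is a barrier of 21.8 kcal/mol in free energy (harmonic, 1 M) above the reactant at its lowest located minimum at ωB97M-V/def2-TZVP//B3LYP-D3(BJ)/def2-SVP in the gas phase. The Grimme version on the same footing is a barrier of 21.8 kcal/mol in free energy (low modes after Grimme, 1 M) above the reactant at its lowest located minimum at ωB97M-V/def2-TZVP//B3LYP-D3(BJ)/def2-SVP in the gas phase.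

Same geometries, other methods: the barrier in electronic energy above the reactant at its lowest located minimum in the gas phase, always with the saddle point and the minima on both sides as optimised at B3LYP-D3(BJ)/def2-SVP, comes to 21.9 kcal/mol at B3LYP-D3(BJ)/def2-SVP, 22.0 kcal/mol at B3LYP-D3(BJ)/6-31G(d), 25.8 kcal/mol at M06-2X/def2-TZVP and 23.0 kcal/mol at ωB97M-V/def2-TZVP. Now the shifts against the geometry's own method. Going from B3LYP-D3(BJ)/def2-SVP to B3LYP-D3(BJ)/6-31G(d)//B3LYP-D3(BJ)/def2-SVP, in electronic energy in the gas phase, moves the barrier, counted from the reactant at its lowest located minimum, by 0.1 kcal/mol, which counts as about the same. Going from B3LYP-D3(BJ)/def2-SVP to M06-2X/def2-TZVP//B3LYP-D3(BJ)/def2-SVP, in electronic energy in the gas phase, raises the barrier, counted from the reactant at its lowest located minimum, by 3.9 kcal/mol.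

Last, the continuum solvents. Going from the gas phase to a conductor-like polarizable continuum model of acetonitrile at B3LYP-D3(BJ)/def2-SVP, in electronic energy, lowers the barrier, counted from the reactant at its lowest located minimum, by 1.6 kcal/mol. Same solvent, other model: going from the gas phase to the SMD (solvation model based on density) continuum model of acetonitrile at B3LYP-D3(BJ)/def2-SVP, in electronic energy, lowers the barrier, counted from the reactant at its lowest located minimum, by 2.0 kcal/mol. Then the second solvent: going from the gas phase to a conductor-like polarizable continuum model of toluene at B3LYP-D3(BJ)/def2-SVP, in electronic energy, moves the barrier, counted from the reactant at its lowest located minimum, by 0.8 kcal/mol, which counts as about the same. Its other model closes the notes: going from the gas phase to the SMD (solvation model based on density) continuum model of toluene at B3LYP-D3(BJ)/def2-SVP, in electronic energy, lowers the barrier, counted from the reactant at its lowest located minimum, by 1.7 kcal/mol.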